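A: Look first at what stays the same on both sides: the imidazole ring with its butyl and methyl groups, and the enone chain that ends in a chlorothiophene ring.

B: Then show me the whole step.

A: Here it is: `[Pd:3]<-1(<-[CH2:1]=[CH2:5]1)(<-[P:4](c1ccccc1)(c1ccccc1)c1ccccc1)([Br:2])[c:6]1nc(CCCC)n(C)c1/C=C/C(=O)c1ccc(s1)Cl>>[Pd:3]<-1([CH2:5][CH2:1][c:6]21c(/C=C/C(=O)c1ccc(Cl)s1)n(C)c(CCCC)n2)([Br:2])<-[P:4](c1ccccc1)(c1ccccc1)c1ccccc1`. The step is the shift of an aryl carbon from palladium to a bound alkene.

B: Help me read the drawing.

A: An arrow marks a ligand atom that lends electrons to the metal, and arrows from neighbouring carbons stand together for one side-on hold.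

B: And what stands behind the numbers we will read?

A: OrbMol v2 (a neural network potential) supplied both energies and geometries.

B: Now tell me what the metal holds.

A: At the start Pd3 carries triphenylphosphine and bromide. The imidazole ring is bonded to Pd3 through C6, and the neighbouring ring carbon carries the enone chain. The methyl group is on the nitrogen next to that carbon, and the butyl group is on the carbon between the two nitrogens. C1 and C5 are the carbons of the ethene unit, each bearing two hydrogens.

B: Which atoms move?

A: In the drawing C6-C1 forms while Pd3-C1 breaks, C5-C1 drops to a single bond and Pd3-C6 loosens. In the final form C5 carries Pd3, and C1 links C5 to the imidazole ring.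

B: What becomes of C6 on the metal?

A: C6 stays on Pd3 at the end in a looser hold, drawn as an arrow.

B: How do the ligands lie around Pd3?

A: At the start C6 stands across Pd3 from Br2, at the end C5 from P4; rearranged forms were left out.

B: Does the ethene unit have to turn first?

A: At the start the alkene already lies in the plane of the other ligands, and the cost of turning it from an upright form is not counted.

B: Take me through the shape, beginning with the carbons.

A: At the top of the barrier C6-C1 is 1.91 Å; it is 2.65 Å in the starting form and 1.51 Å in the final form. C5-C1 goes from 1.35 Å through 1.43 Å at the top of the barrier to 1.51 Å.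

B: And the contacts to the metal?

A: Pd3-C6 goes from 1.99 Å in the starting form to 2.08 Å at the top of the barrier. Pd3-C1 measures 2.40 Å at the top of the barrier, against 2.35 Å in the starting form and 2.71 Å in the final form. Pd3-C5 is 2.08 Å at the top of the barrier and 2.02 Å in the final form.

B: What about the phosphorus and the bromine?

A: At the top of the barrier Pd3-P4 is 2.34 Å; it is 2.28 Å in the starting form and 2.44 Å in the final form. Pd3-Br2 is 2.53 Å in the starting form, 2.48 Å at the top of the barrier and 2.45 Å in the final form.

B: That leaves the energies.

A: OrbMol v2 approximates ωB97M-V/def2-TZVPD, and a small network taught at that level on like steps corrected the electronic energies. Zero-point energy is left out of the electronic energies. Numbers mean gas-phase electronic energy, measured from the starting form. The step takes a climb of 14.0 kcal/mol to the saddle point. A single starting conformer stands behind the barrier.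

B: Where does it finish?

A: The end lies 2.6 kcal/mol below the start, which leaves a barrier that comes to 16.6 kcal/mol for the way back. Just this one step of the cycle was calculated.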